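`C[S@:7](=[O:2])[CH2:8]/[CH:3]=[CH:1]/c1cccc([N+](=O)[O-])c1`

C1-O2 forms and C8-S7 breaks in this reaction: `C[S@:7](=[O:2])[CH2:8]/[CH:3]=[CH:1]/c1cccc([N+](=O)[O-])c1>>C[S:7][O:2][C@H:1](c1cccc([N+](=O)[O-])c1)[CH:3]=[CH2:8]`. The step drawn here, read from left to right, is a [2,3]-sigmatropic rearrangement of an allylic sulfoxide or selenoxide (the Mislow-Evans type).

The reactant is an allylic sulfoxide. S7 carries a methyl group, the oxygen O2 and the methylene carbon C8, and it is drawn as a stereocentre. C8 is joined to C3, and C3 is double-bonded to C1, with C8 and the aryl group trans across that double bond. C1 and C3 each carry one hydrogen. The aryl group on C1 is a phenyl group with a nitro group meta to C1. The oxygen bonds at C1, the aryl-bearing carbon, at the opposite end of the three-carbon chain from C8. As drawn, C3-C8 rises to a double bond, C1-C3 drops to a single bond, and S7-O2 drops to a single bond. At the saddle point the reacting atoms form a ring of five atoms: S7, O2, C1, C3 and C8.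

The product is a sulfenate ester. S7 has two neighbours, the methyl carbon and O2, and O2 is bonded to C1. C1 is a drawn stereocentre with four different neighbours: O2, C3, the aryl group and a hydrogen. C8 is the terminal methylene carbon of a vinyl group on C1.

No structure was relaxed in a solvent model: each such model acts on the gas-phase geometries as they are; a barrier is counted from the reactant at its lowest located minimum; all barriers rest on electronic energies from B3LYP-D3(BJ)/def2-SVP. This step's barrier is 12.2 kcal/mol in the gas phase and 15.2 kcal/mol in a conductor-like polarizable continuum model of acetonitrile: the change of medium shifts the barrier by +3.0 kcal/mol. Looking at all 157 counted steps of this class, the shifts centre on a median of +2.8 kcal/mol, with eight of ten inside +1.9 kcal/mol to +3.4 kcal/mol; this step, itself counted, lies within that span. Turning to a further step of this class, its barrier in the gas phase plus 2.8 kcal/mol stands for the one in the conductor-like model of acetonitrile; the margin on that is 0.9 kcal/mol, the span's greatest distance from the median; the margin tells how well the one medium's barrier can stand in for the other's, nothing on the continuum model's accuracy. With this step's own numbers the rule reads 12.2 kcal/mol plus 2.8 kcal/mol, or 15.0 kcal/mol; the calculation in the conductor-like model of acetonitrile gives 15.2 kcal/mol; the two lie 0.2 kcal/mol apart, inside the margin; without the 2.8 kcal/mol of the rule the gap is 3.0 kcal/mol. This step's gas-phase barrier is better taken from ωB97M-V/def2-TZVP, which on the same geometries gives 25.0 kcal/mol.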